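As drawn in `C[c:4]1[n:6][n:9](-c2cccc(Br)c2)[c:7](=O)[o:1]1>>C[C:4]#[N+:6][N-:9]c1cccc(Br)c1.O=[C:7]=[O:1]`, a methyl group sits on C4, a bromophenyl group sits on N9 with its bromine meta to the ring nitrogen, and an exocyclic carbonyl oxygen sits on C7. The step drawn here, read from left to right, is a loss of carbon dioxide from a 1,3,4-oxadiazol-2(3H)-one to a nitrile imine.

The reactant `C[c:4]1[n:6][n:9](-c2cccc(Br)c2)[c:7](=O)[o:1]1` carries one five-membered heterocycle, and going round it the atoms run O1, C4, N6, N9, C7 and back to O1. The two nitrogens are neighbours, and O1 bridges the two ring carbons. C4 has three neighbours: the methyl carbon, N6 and O1. C7 also has three: N9, O1 and the exocyclic oxygen. N9 is bonded to N6, to C7 and to a carbon of the bromophenyl group, whereas N6 has just two neighbours, C4 and N9. Neither ring carbon bears a hydrogen.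

Two ring bonds break in this step, C4-O1 and N9-C7, and these two bonds share no atom. The heterocycle is therefore cut into two pieces: one holds O1, C7 and the exocyclic oxygen, and the other holds the chain of C4, N6 and N9. C7-O1 rises to a double bond, which leaves C7 in `O=C=O` with a double bond to each oxygen. The open-chain product `C[C:4]#[N+:6][N-:9]c1cccc(Br)c1` has a triple bond between C4 and N6, with a formal positive charge on N6 and a formal negative charge on N9. C4 still bears the methyl group, and N9 still bears the bromophenyl group.

On geometries from B3LYP-D3(BJ)/def2-SVP throughout: electronic energies in the gas phase, with barriers from the reactant at its lowest located minimum. This step's barrier reads 53.6 kcal/mol at B3LYP/def2-SVP and 53.7 kcal/mol at B3LYP-D3(BJ)/def2-SVP, a move by +0.1 kcal/mol. For that change the class's median is +0.1 kcal/mol over 54 steps computed alike; eight of ten lie between -0.1 kcal/mol and +0.2 kcal/mol; this step lies inside that span. The class's median move, +0.1 kcal/mol, is small: what counts on a next step of this class computed alike is the allowance: the barrier at B3LYP/def2-SVP with the median added came within 0.2 kcal/mol of the barrier at B3LYP-D3(BJ)/def2-SVP in eight of ten or more of these steps. On this step itself 53.6 kcal/mol with the median added gives 53.7 kcal/mol, 0.0 kcal/mol from the 53.7 kcal/mol at B3LYP-D3(BJ)/def2-SVP: within that allowance; without the median added the miss is 0.1 kcal/mol; this step is itself among the 54 steps counted.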